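`c1(ccc2c(c1)[C@H]([C@H](O)C(C)(O2)C)n1c(cccc1)=O)[CH:8]=[O:2].c1c(N2[C:6]N3C(CCC3)=N2)cccc1.CO`

The bonds to account for are C8-C6 and C8-O2, in the reaction as drawn: `c1(ccc2c(c1)[C@H]([C@H](O)C(C)(O2)C)n1c(cccc1)=O)[CH:8]=[O:2].c1c(N2[C:6]N3C(CCC3)=N2)cccc1.CO>>c1cc(n([C@@H]2c3cc([C@@H:8]([c:6]4n5CCCc5n[n+]4-c4ccccc4)[O-:2])ccc3OC(C)([C@H]2O)C)cc1)=O.CO`. C8-C6 forms, and C8-O2 turns into a single bond. The change drawn is an addition of an N-heterocyclic carbene to an aldehyde, with methanol beside the oxygen. What sits on the reacting atoms? C8 is the aldehyde carbon of the substrate: it carries a hydrogen, O2 and the benzene ring. C6 is the carbene carbon of the phenyltriazolylidene, bonded to two nitrogens, one of which bears the phenyl group. The phenyltriazolylidene has two five-membered rings that share a bond. In the product, O2 carries a negative formal charge, the nitrogen bearing the phenyl group carries a positive one, and C8 bears a hydrogen, O2, C6 and the benzene ring.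

What has to be known? At the saddle point, how close are C8 and C6? How much of the new bond is present there, and how much double-bond character does C8-O2 keep? How high is the barrier, and on which side of zero does the reaction energy lie?

The distance comes first. The optimised structures have a C8-C6 length of 1.98 Å at the saddle point and a C8-C6 distance of 1.54 Å at the path's product end. A distance gives no bond order, and the next question asks for one. Here Wiberg bond orders are those of GFN2-xTB. The calculation returns C8-C6 with a bond order of 0.45 at the saddle, next to C8-O2 with a bond order of 1.49.

The energies remain to be asked for. Energies and structures were produced by OrbMol v2, a neural network potential. The potential imitates ωB97M-V with def2-TZVPD. The electronic energies were corrected by a small network trained on related steps at the potential's target DFT level. For what comes now, the measure is gas-phase electronic energy, from the minimum on the reactant side; in that minimum the molecules lie together as a single complex. How high is the saddle point? The step needs a barrier of 11.2 kcal/mol. And where does the step finish? The computed balance is a -0.5 kcal/mol reaction energy, from start to end of the path, the products staying together as one complex. Only one starting arrangement and conformer of the partners was followed. The drawing leaves out a hydrogen bond from a hydroxyl hydrogen of the methanol to O2, present at all three points.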